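Look at the two molecules with me before any number comes up. The diene `[CH2:1]=[CH:5][C:7](=[CH2:2])Br` carries a bromine on C7, an inner carbon, and both of its ends, C1 and C2, are plain methylene groups. The other partner, `C[N:10](C)/[CH:3]=[CH:9]/C=O`, has a dimethylamino group on C3, bonded through N10, and an aldehyde group on C9. What must happen to reach `C[N:10](C)[C@H:3]1[CH2:2][C:7](Br)=[CH:5][CH2:1][C@@H:9]1C=O`? C1-C9 forms and C2-C3 forms, so a six-membered ring closes. C5-C7 rises to a double bond, while C1-C5, C7-C2 and C9-C3 each drop to a single bond. The bromine stays on C7, and the amino and aldehyde groups end up on neighbouring ring carbons.

Now the question that concerns us today. How high is the barrier of this step, and which of several correct numbers do you quote? You need a convention to begin with: unless something else is named, an energy here is an electronic energy at ωB97M-V/def2-TZVP on geometries from B3LYP-D3(BJ)/def2-SVP in the gas phase, and a barrier is counted from the separated molecules.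

For this saddle point the calculation finds a barrier of 23.0 kcal/mol in electronic energy above the separated molecules at ωB97M-V/def2-TZVP//B3LYP-D3(BJ)/def2-SVP in the gas phase. That is the bare starting figure.

What comes next? Zero-point energy is the vibrational energy that a molecule keeps even in its lowest quantum state. With it included you have a barrier of 24.7 kcal/mol in electronic energy with zero-point energy above the separated molecules at ωB97M-V/def2-TZVP//B3LYP-D3(BJ)/def2-SVP in the gas phase.

And the enthalpy? Here going from electronic energy to enthalpy at B3LYP-D3(BJ)/def2-SVP in the gas phase moves the barrier, counted from the separated molecules, by 0.8 kcal/mol, which counts as about the same.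

Then comes the free energy, where you will see the number change character: going from electronic energy to free energy (harmonic, 1 atm) at B3LYP-D3(BJ)/def2-SVP in the gas phase raises the barrier, counted from the separated molecules, by 16.1 kcal/mol. The computed result is a barrier of 39.1 kcal/mol in free energy (harmonic, 1 atm) above the separated molecules at ωB97M-V/def2-TZVP//B3LYP-D3(BJ)/def2-SVP in the gas phase.

Does the treatment of the low modes matter for you? Handled that way, the same saddle point has a barrier of 39.3 kcal/mol in free energy (low modes after Grimme, 1 atm) above the separated molecules at ωB97M-V/def2-TZVP//B3LYP-D3(BJ)/def2-SVP in the gas phase.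

One choice remains, the standard state. Keep the harmonic treatment, change the standard state, and you arrive at a barrier of 37.2 kcal/mol in free energy (harmonic, 1 M) above the separated molecules at ωB97M-V/def2-TZVP//B3LYP-D3(BJ)/def2-SVP in the gas phase.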